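The forecaster sees what is drawn: the two molecules, the product, the bonds that change, the level and the medium. It sees no number from the calculation, neither an energy nor a distance. The step as drawn is `CC(C)(C)[C:4]1=[CH:8]C[CH:6]=[CH:5]1.FC(F)[CH:2]=[O:1]>>CC(C)(C)[C:4]1=[CH:5][C@@H:6]2C[C@H:8]1[O:1][C@@H:2]2C(F)F`.

As drawn, from left to right, this step is a hetero-Diels-Alder reaction of a diene with a heterodienophile.

Partner A is `CC(C)(C)[C:4]1=[CH:8]C[CH:6]=[CH:5]1`, which bears C4, C5, C6 and C8, and partner B is `[O:1]=[CH:2]C(F)F`, which bears O1 and C2. Partner A is a five-membered carbon ring. C4 carries the tert-butyl group, and a methylene group links C6 and C8. Partner B is an aldehyde, and its carbon C2 carries a difluoromethyl group. Two bonds form, C6-C2 and C8-O1. C5-C4 rises to a double bond. C6-C5 and C4-C8 drop to a single bond, and C2-O1 drops to a single bond as well. In the product, the methylene group and the oxygen-carbon link both bridge C6 and C8. This path is the endo one, with the difluoromethyl group as the reference group.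

The forecaster reasoned that C2 would be the electrophilic end of the carbonyl group, and it thought the difluoromethyl group would make C2 keener still to take up density from partner A. It reasoned that the oxygen would be the nucleophilic end and would bond late. From this one would expect two very unequal forming bonds at the transition state. The forecaster expected C6-C2 to lie close to an ordinary forming carbon-carbon distance, and it expected C8-O1 to stay long. The forecaster assumed that the tert-butyl group on C4 would stretch C8-O1 a little further. The forecaster judged that the fluorinated group and a ring diene locked in the right shape should ease the climb, and it judged that losing the strong carbonyl pi bond should keep the barrier from being small. The forecaster concluded that one bond would be barely started and the other partly made, and that the transition state would sit on the early side of the path.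

Now the optimised saddle point. On the carbon side the calculation finds a C6-C2 distance of 1.93 Å at the transition state. The forecast of 2.05 Å for C6-C2 turned out 0.12 Å too long, which counts as a hit. The oxygen side shows a C8-O1 distance of 2.16 Å. The forecast of 2.45 Å for C8-O1 turned out 0.29 Å too long. For scale, the product carries a C6-C2 distance of 1.56 Å at the product end of the path and a C8-O1 distance of 1.46 Å.

The bond orders are of Wiberg's kind, in the IAO basis and the charges are IAO charges, at B3LYP-D3(BJ)/def2-SVP. On these terms the saddle point carries a bond order of 0.52 for C6-C2 at the transition state and a bond order of 0.29 for C8-O1. Among the bonds already present in the drawn molecules, the carbonyl bond shows a bond order of 1.41 for C2-O1, and the ring bond between the two inner carbons shows a bond order of 1.41 for C5-C4. C6-C2 has covered 53% of the way to its product bond order, and C8-O1 has covered 31% of the way to its product bond order. On average the two forming bonds stand at 42% of their change in bond order. The blind forecast that the transition state would be early does not hold: the saddle point is central. Across the two molecules, partner A has given up 0.32 e of charge at the transition state, and partner B has taken up 0.32 e of charge at the transition state.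

That leaves the energy of the step. The setting, unless another is named: electronic energy, ωB97M-V/def2-TZVP//B3LYP-D3(BJ)/def2-SVP, the gas phase, with a barrier measured from the separated molecules. The cost of reaching this shape splits by partner. The electronic distortion energy of partner B at B3LYP-D3(BJ)/def2-SVP in the gas phase, 15.9 kcal/mol, is smaller than that of partner A, 21.1 kcal/mol. The 21.1 kcal/mol of electronic energy to distort partner A, the 15.9 kcal/mol of electronic energy to distort partner B and the electronic interaction energy of -29.5 kcal/mol between them add up to the barrier of 7.5 kcal/mol in electronic energy above the separated molecules at B3LYP-D3(BJ)/def2-SVP in the gas phase. Over the whole step the calculation gives a reaction energy of -20.7 kcal/mol in electronic energy between the separate, relaxed molecules of the two sides at ωB97M-V/def2-TZVP//B3LYP-D3(BJ)/def2-SVP in the gas phase. The climb itself is a barrier that comes to 12.3 kcal/mol in electronic energy above the separated molecules at ωB97M-V/def2-TZVP//B3LYP-D3(BJ)/def2-SVP in the gas phase. The blind forecast of 20.0 kcal/mol for the barrier in electronic energy above the separated molecules at ωB97M-V/def2-TZVP//B3LYP-D3(BJ)/def2-SVP in the gas phase turned out 7.7 kcal/mol too high.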